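`C[C:5](C(F)(F)F)=[CH2:6].CC(C)[C:10](=[O:7])[O:1][OH:3]>>C[C@:5]1(C(F)(F)F)[CH2:6][O:3]1.CC(C)[C:10]([OH:7])=[O:1]`

`C[C:5](C)=[CH2:6].CC(C)[C:10](=[O:7])[O:1][OH:3]>>C[C:5]1(C)[CH2:6][O:3]1.CC(C)[C:10]([OH:7])=[O:1]`

The pair shown is made of two reactions of a single class: each time, from left to right as drawn, an epoxidation of an alkene by a peracid (the Prilezhaev reaction).

One change between the two: on C5, the trifluoromethyl member carries a trifluoromethyl group where the methyl member carries a methyl group; the other substituent on C5 is a methyl group in both. Left-hand side, each time: an alkene, with C5 double-bonded to the methylene carbon C6, and the same peracid, which has an isopropyl group on C10, O7 as its carbonyl oxygen, and a chain running from C10 to O1, from O1 to O3 and from O3 to H3. Right-hand side, each time: an epoxide, a three-membered ring of C5, C6 and O3, and a carboxylic acid, with the isopropyl group on C10, O1 as its carbonyl oxygen and the former H3 on O7. For both members, C6-O3, C5-O3 and H3-O7 are new bonds on the right. O3-H3 and O3-O1 are lost. C6-C5 drops to a single bond, C10-O7 drops to a single bond, and O1-C10 rises to a double bond. The changed group sits directly on C5, an atom whose bonds change: on an alkene carbon on the left, on a ring carbon on the right.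

Structures are not part of the comparison: reactants and products are those optimised at B3LYP-D3(BJ)/def2-SVP for both levels; the four reaction energies are electronic energies, computed for the gas phase; for both members the reaction energy is taken between the separate, relaxed molecules of the two sides, right-hand side less left-hand side; lower means more negative or less positive, and a lower member is named only where the two differ by more than 1.0 kcal/mol.

At B3LYP/def2-SVP the reaction energy of the trifluoromethyl member is -47.8 kcal/mol and that of the methyl member -49.0 kcal/mol; the two differ by 1.2 kcal/mol, with the methyl member the lower.

The trifluoromethyl member has a reaction energy of -47.8 kcal/mol at B3LYP-D3(BJ)/def2-SVP, the methyl member one of -48.9 kcal/mol, so that the methyl member lies 1.1 kcal/mol lower.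

On paper, the methyl member's reaction forwards and the trifluoromethyl member's backwards add up to an exchange, whose energy is the methyl member's reaction energy less the trifluoromethyl member's.

From B3LYP/def2-SVP to B3LYP-D3(BJ)/def2-SVP, 0.0 kcal/mol is the shift of the trifluoromethyl member's reaction energy and +0.1 kcal/mol that of the methyl member's; the difference between the two changes by 0.1 kcal/mol, from -1.2 kcal/mol to -1.1 kcal/mol.

Within the class (756 counted pairs from 492 reactions), by size, reaction energies shift by 0.1 kcal/mol in the median and differences change by 0.1 kcal/mol; eight in ten differences change by no more than 0.2 kcal/mol; of 426 pairs with a lower member at B3LYP/def2-SVP, that member is still the lower at B3LYP-D3(BJ)/def2-SVP in 410, the other one in none, and the call is too close in 16; this pair was itself counted for the class.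

Looking ahead to the next pair of this class, take the difference at B3LYP-D3(BJ)/def2-SVP to be its value at B3LYP/def2-SVP: within 0.2 kcal/mol of that value eight times out of ten; the lower member stays the lower in 410 of 426 pairs that can be ranked; for a single reaction energy the median shift, 0.1 kcal/mol, is not above the 0.1 kcal/mol by which a difference changes; whether either level is right in itself, these counts do not say.

This pair's own difference changes by 0.1 kcal/mol between the two settings, within the rule's 0.2 kcal/mol; the ranking is the same both times: the methyl member lies lower at B3LYP/def2-SVP and at B3LYP-D3(BJ)/def2-SVP.

How often such an estimate holds was counted on some computed cases of the class; for further cases it may hold less often.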